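The drawn structures come first: `c1c(cc(-c2c3c(n(c(=O)c2CCO)C)ccc(C(F)(F)F)c3)c(c1C[CH:9]=[CH2:3])O)Cl.C1CC(CCC1)[C:8]#[N+:6][O-:5]>>c1c(C[C@H:9]2[CH2:3][C:8](=[N:6][O:5]2)C2CCCCC2)c(O)c(-c2c(CCO)c(=O)n(c3c2cc(cc3)C(F)(F)F)C)cc1Cl`. In kind, the step is a cycloaddition of a nitrile oxide to a terminal alkene. In the substrate, C3 is the terminal alkene carbon and C9 is its internal partner. C9 carries a methylene group joined to a phenol ring, and that ring also bears a chlorine atom. The same phenol ring is linked to a fused two-ring unit, which carries a hydroxyethyl chain and a trifluoromethyl group. In the cyclohexyl nitrile oxide, the ring sits on C8, C8 is triply bonded to N6, and N6 carries O5. The formal charges are positive on N6 and negative on O5. In the product, C3-C8 and C9-O5 are new bonds, and C3-C9 turns into a single bond. The product carries a new five-membered ring, and C8 and N6 are drawn there with a double bond.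

The forecaster had the drawings, the bonds that change, the method and the questions, but no number. The forecaster reasoned that the alkene was unactivated, with only an allylic arylmethyl group on it. The forecaster judged that the chlorine and the phenol should have little direct electronic effect on the distant alkene. The cyclohexyl group on C8 was expected to barely change the barrier. The forecaster argued that the dipole must bend from its linear form at C8 and N6, and that this bending should be much of the cost. It judged the nitrile oxide a reactive dipole. The forecaster assumed that the two partners would be bound to each other at the zero of the barrier. Their attraction was expected to be largely lost at the transition state, and that loss should add to the barrier. For the lengths, the forecaster expected the C3-C8 contact to be the tighter one. It reasoned that terminal C3 should approach C8 easily, and that this bond should provide the main orbital overlap. The C9-O5 contact was expected to be looser because of the substitution at C9. The forecaster also thought an oxygen contact intrinsically longer at this stage.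

The geometries and energies are those of OrbMol v2, a neural network potential. The potential imitates ωB97M-V with def2-TZVPD. Geometries and energies both carry a correction from a small network taught on similar steps at the potential's target DFT level. The scale is gas-phase electronic energy, from the complex of both partners. The calculation places an 18.3 kcal/mol barrier on this step. The blind forecast of 16.0 kcal/mol for the barrier lay 2.3 kcal/mol too low. The step as drawn carries a reaction energy that comes to -39.4 kcal/mol, from start to end of the path. The barrier is counted from a single arrangement and conformer of the partners, and a lower one may exist.

GFN2-xTB yielded charges and Wiberg bond orders. Within the two reacting units, the saddle point shows a C3-C9 bond order of 1.67 in the transition structure, beside a C8-N6 bond order of 2.10 and an N6-O5 bond order of 1.35. Between the units, charge has moved: the substrate has given up electron density at the saddle point, and the cyclohexyl nitrile oxide has taken up electron density at the transition state. The product structure has C3-C8 of length 1.51 Å at the path's end and a C9-O5 distance of 1.45 Å in the path's last minimum. Back at the saddle point, the computed structure has C3-C8 measuring 2.13 Å at the saddle point. The guess of 2.22 Å for C3-C8 came out 0.09 Å too long. That same contact carries a C3-C8 bond order of 0.29. The other new bond shows a C9-O5 bond order of 0.20 and a C9-O5 distance of 2.27 Å in the transition state. The guess of 2.42 Å for C9-O5 proved 0.15 Å too long.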